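`C[C:2](N/[C:4](C)=[CH:5]/C)=[O:6]`

How far apart do two calculations put the barrier of this step, and what do I allow for on a next step of its kind?

Begin with the drawing, which puts a methyl group on each of C2, C4 and C5: `C[C:2](N/[C:4](C)=[CH:5]/C)=[O:6]>>C[C:2]12N[C:4]1(C)[CH:5](C)[O:6]2`. In this step, as in every member of its class, a carbon-carbon bond forms, a carbon-oxygen bond forms, a carbon-carbon double bond becomes a single bond and a carbon-oxygen double bond becomes a single bond; the members are steps that start from one molecule, all from a public data set and recomputed here. Membership goes by the changing bonds and by which of them share an atom, not by what else the molecule bears; the largest member has 9 non-hydrogen atoms.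

The starting molecule is an acetamide whose nitrogen is bonded to one carbon of a carbon-carbon double bond. C2 is the carbonyl carbon, with O6 as its double-bonded oxygen, and the nitrogen, which carries one hydrogen, links C2 to C4. C4 is an alkene carbon holding that nitrogen and a methyl group, and its partner C5 holds a hydrogen and a methyl group. The atoms O6, C2, the nitrogen, C4 and C5 make a chain with O6 and C5 at its ends. In this step C2-C4 forms and C5-O6 forms, while C4-C5 drops to a single bond and C2-O6 drops to a single bond. At the saddle point the reacting atoms form a ring of four atoms. The product holds two new rings that share the new C2-C4 bond: a three-membered ring of C2, the nitrogen and C4, and a four-membered ring of C2, C4, C5 and O6. C2 and C4 now each bear four non-hydrogen neighbours, and O6 is an ether oxygen between C2 and C5.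

Both barriers are electronic energies in the gas phase, counted from the minimum at the reactant end of the path, on geometries from B3LYP-D3(BJ)/def2-SVP. Between M06-2X/def2-TZVP and ωB97M-V/def2-TZVP this step's barrier moves by -2.3 kcal/mol: from 88.4 kcal/mol to 86.1 kcal/mol. Its class, 118 steps computed alike, has a median of -1.8 kcal/mol for that change, with eight of ten from -2.7 kcal/mol to -0.7 kcal/mol: this step lies inside that span. For a next step computed alike expect the barrier at ωB97M-V/def2-TZVP within 1.1 kcal/mol of its barrier at M06-2X/def2-TZVP plus the class's median: eight of ten or more of the counted steps lay inside. If nothing is added, this step's barrier at M06-2X/def2-TZVP is 2.3 kcal/mol off the one at ωB97M-V/def2-TZVP; adding the median gives 86.6 kcal/mol and leaves 0.5 kcal/mol: within the allowance. This step is one of the 118 steps counted.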